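Let us begin with what the forecaster has in front of it: the structures, the two bonds that change and the medium, and none of the energies or distances that we are about to discuss. We put the reaction on the board: `o1c2cc(c([N+]([O-])=O)cc2c(C)cc1=O)OC(=O)C[N:7]([C@@H]1N=C(c2ccc(cc2)F)C=C(S1)c1cccc(c1)Br)CCC[CH2:8][Br:6]>>c1c(ccc(F)c1)C1=N[C@@H]([N+:7]2([CH2:8]CCC2)CC(Oc2cc3c(cc2[N+]([O-])=O)c(cc(o3)=O)C)=O)SC(c2cccc(c2)Br)=C1.[Br-:6]`. Read the left side with care. N7 is a neutral amine nitrogen with three carbon neighbours: a methylene next to the ester group, a ring carbon lying between sulfur and a ring nitrogen, and a four-carbon chain. The terminal carbon of that chain, C8, carries Br6. A second bromine sits on an aryl ring and appears unchanged on the right. On the right side N7 bears a positive charge, Br6 stands alone as bromide, and N7-C8 forms while C8-Br6 breaks. The product holds a new five-membered ring.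

The change drawn is a displacement of bromide by an amine of the same chain, which closes a ring.

Now we follow the forecaster's thinking, with only the structures to go on. The forecaster reasoned that a neutral molecule gives a cation and bromide here. It reasoned that only internal electrostatic attraction should stabilise that charge separation in the gas phase. The forecaster reasoned that a ring closure pays no bimolecular association cost. The forecaster judged N7 a poor nucleophile because of its ester-bearing methylene and its aminal-type carbon. That should raise the barrier above that of a simple trialkylamine. The forecaster thought nearby acidic hydrogens and the large polarisable substituents should offset part of this. At the saddle point, C8-Br6 was expected to be stretched well beyond its length in the reactant. N7-C8 was expected to be longer there than in the product, but well advanced.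

Let us turn to the calculation.

A neural network potential named OrbMol v2 supplied the energies and structures.

Barriers count from the starting minimum, in gas-phase free energy (1 atm, 298 K, Grimme's treatment of low modes).

How high is the climb? We find a barrier of 35.1 kcal/mol. The path began from one starting conformer.

The blind forecast of 27.0 kcal/mol for the barrier proved 8.1 kcal/mol too low.

Beside it on the board we write a reaction energy of 11.9 kcal/mol, from one end of the path to the other, with the products still together as an ion pair.

How far have the two bonds changed at the transition state? Bond orders are Wiberg values, computed with GFN2-xTB. The saddle point carries a bond order of 0.44 for N7-C8 in the transition state and a bond order of 0.41 for C8-Br6.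

Let us take the carbon-bromine bond and compare two pictures. The optimised structures have a C8-Br6 distance of 1.95 Å at the reactant end of the path and C8-Br6 at 2.63 Å at the saddle point.

The forecast of 2.60 Å for C8-Br6 came out 0.03 Å too short.

We come to the nitrogen-carbon bond, and again we compare two pictures. Here we read N7-C8 at 1.54 Å at the path's product end and N7-C8 at 1.92 Å at the saddle.

The guess of 2.02 Å for N7-C8 proved 0.10 Å too long. The potential was fitted to ωB97M-V in def2-TZVPD. The uphill reaction energy belongs to the gas phase. A polar solvent stabilises the ammonium and bromide ions, and there such a ring closure runs downhill.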